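On seeing the reactant `C#[C:4][C:7](=O)[NH:8][CH2:5][CH3:6]` and its three products, the forecaster pictured one thermal fragmentation around a ring of six atoms. The forecaster reasoned that six electrons would move around this ring, so the step should be allowed. It reasoned further that three sigma bonds would have to be given up for one new sigma bond and two new pi bonds, and it argued that this alone should make the climb costly. The forecaster thought that the amide group would ease the task, because the nitrogen lone pair was assumed to be shared with the carbonyl group beforehand. The forecaster judged the bond between the alkyne carbon and the carbonyl carbon to be strong, and it expected the cleavage of that bond to be the expensive part. The forecaster thought the methyl carbon a poor giver of hydrogen, and it thought the alkyne carbon only a moderate taker. From these opposing considerations the forecaster concluded that the transition state should be central, that C6-H6 should be stretched in proportion, and that C7-C4 should be lengthened markedly.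

What the drawn structures themselves fix is the following. The labelled reaction is `C#[C:4][C:7](=O)[NH:8][CH2:5][CH3:6]>>[CH2:6]=[CH2:5].C#[CH:4].O=[C:7]=[NH:8]`. The ring consists of H6, C6, C5, N8, C7 and C4. Between reactant and products C4-H6 forms, while C6-H6 breaks, C5-N8 breaks and C7-C4 breaks. The products are ethylene `C=C`, acetylene `C#C` and isocyanic acid `N=C=O`.

The geometry of the saddle point comes next. The calculation gives 1.32 Å for C4-H6 and 1.41 Å for C6-H6 and 2.31 Å for C5-N8 and 1.66 Å for C7-C4 at the transition state. For the hydrogen held between its two carbons, C4-H6 at the transition state, 1.32 Å, is shorter than C6-H6, 1.41 Å.

Distances alone do not say what share of its change each bond has made, and for that a definition is needed: by bond order is meant the Wiberg bond order in the IAO basis, by charge the IAO charge, at B3LYP-D3(BJ)/def2-SVP on the data set's geometries. For the two bonds to the hydrogen the calculation gives a bond order of 0.47 for C4-H6 at the transition state and a bond order of 0.39 for C6-H6. For the two skeletal bonds that break, the bond order of C7-C4 at the transition state, 0.68, is larger than that of C5-N8, 0.32. The two bonds that take up pi character show a bond order of 1.46 for C5-C6 at the transition state and a bond order of 1.43 for N8-C7. Expressed as shares of the change between reactant and products, C5-N8 has made 68% of its change in bond order, and C7-C4 has made 33% of its change in bond order. For the hydrogen, C6-H6 has made 59% of its change in bond order, and C4-H6 has made 49% of its change in bond order. Of the comparisons that the calculation supports, each involves C7-C4 or C5-N8: at the transition state, C7-C4 is less advanced than C5-N8, and at the transition state, C7-C4 is less advanced than C4-H6. Over the whole ring, on average the four forming and breaking bonds stand at 52% of their change in bond order at the transition state. The charges at the two ends of the amide unit are, by the calculation, a charge of -0.51 e on N8 and a charge of 0.44 e on C7.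

The question of height remains, and it requires a convention: the level is B3LYP-D3/TZVP in the gas phase and the energies are given in electronic energy, unless something else is named; a barrier is counted from the reactant as the data set optimised it on its own. Bond orders and charges are ours, at B3LYP-D3(BJ)/def2-SVP on the geometries of the RGD1 data set; the energies are that set's own, at B3LYP-D3/TZVP; the set assigned the saddle point to this reaction with a trained classifier, and it reports no path followed from it at a DFT level. With that stated, the calculation gives a barrier of 96.5 kcal/mol in electronic energy at B3LYP-D3/TZVP in the gas phase (above the reactant as the data set optimised it on its own). For the balance between the two sides it gives a reaction energy in electronic energy at B3LYP-D3/TZVP in the gas phase (between the molecules of the two sides, each as the data set optimised it on its own) that comes to 34.7 kcal/mol. For the back reaction, in which the three small molecules recombine, it gives a reverse barrier in electronic energy at B3LYP-D3/TZVP in the gas phase (above the separate products, each as the data set optimised it on its own) that comes to 61.8 kcal/mol.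

The forecast can now be set against these numbers, item by item. On the character of the saddle point: the blind forecast that the transition state would be central holds: the saddle point is central. On the bond from the methyl carbon to the hydrogen: the blind forecast of 1.38 Å for C6-H6 at the transition state was 0.03 Å too short, which counts as a hit. On the bond between the carbonyl carbon and the alkyne carbon: the forecast of 2.00 Å for C7-C4 was 0.34 Å too long. On the height of the climb: the blind forecast of 65.0 kcal/mol for the barrier in electronic energy at B3LYP-D3/TZVP in the gas phase (above the reactant as the data set optimised it on its own) was 31.5 kcal/mol too low.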